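What is the barrier of the step drawn below in two kinds of calculation, where does this step stand in its class, and what allowance belongs to a next step of that class? The reactant `O=[CH:6][C:4](=O)[NH:5]CO` is an open chain with two carbonyl groups on neighbouring carbons. C4 is the amide carbonyl carbon: it bears its oxygen, N5 and C6. C6 is a formyl carbon: it bears its own oxygen and one hydrogen beside the bond to C4. N5 bears C4, the hydrogen H5 and a hydroxymethyl group, whose methylene carbon carries a hydroxyl group. The drawn structure has no ring and no formal charge. The step as drawn is `O=[CH:6][C:4](=O)[NH:5]CO>>O=[C:4]=[N:5]CO.O=[CH2:6]`. By its class are meant the steps of two public data sets, computed anew, that share its pattern of bonds formed, broken and changed in order between the same elements. One molecule gives two here. Two bonds break and one forms. N5-H5 breaks, and C4-C6 breaks, which parts the formyl carbon from the amide carbon. H5 passes from N5 to C6, where C6-H5 forms. N5-C4 rises to a double bond. At the saddle point the reacting atoms H5, N5, C4 and C6 form a ring of four atoms. The hydroxymethyl group on N5 and the two carbonyl oxygens stand outside the list of changing bonds, and each stays on the atom that bears it as drawn. The new molecules are `O=[C:4]=[N:5]CO` and `[CH2:6]=O`. The molecule `O=[C:4]=[N:5]CO` is an isocyanate: C4 now bears two double bonds, one to its oxygen and one to N5, and N5 bears the hydroxymethyl group and C4 alone. The molecule `[CH2:6]=O` is formaldehyde: C6 bears its oxygen, its original hydrogen and the former H5. Gas phase, electronic energies, barriers from the minimum at the reactant end of the path; the geometries come from B3LYP-D3(BJ)/def2-SVP. This step's barrier is 94.0 kcal/mol at M06-2X/def2-TZVP and 93.9 kcal/mol at ωB97M-V/def2-TZVP: it moves by -0.1 kcal/mol. Its class, 175 steps computed alike, has a median of -0.5 kcal/mol for that change, with eight of ten from -2.0 kcal/mol to +0.7 kcal/mol: this step lies inside that span. Between M06-2X/def2-TZVP and ωB97M-V/def2-TZVP the class's median move is small, -0.5 kcal/mol: on a next step of this class computed alike it is the allowance that counts: 1.5 kcal/mol around the barrier at M06-2X/def2-TZVP with the median added, as in eight of ten or more of these steps. For this step too the sum came within the allowance: 93.5 kcal/mol, 0.4 kcal/mol from its barrier at ωB97M-V/def2-TZVP; with nothing added the two barriers lie 0.1 kcal/mol apart; this step is itself among the 175 steps counted.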